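In `[CH:9]#[N+:5][CH2-:7].C[C:1](C(F)F)=[CH2:6]>>C[C@:1]1(C(F)F)[CH:9]=[N:5][CH2:7][CH2:6]1`, the bonds to be made are C9-C1 and C7-C6. The step drawn here, read from left to right, is a 1,3-dipolar cycloaddition of a nitrile ylide to an alkene. The nitrile ylide `[CH:9]#[N+:5][CH2-:7]` is a chain of three heavy atoms: C9 bears one hydrogen and is triple-bonded to N5, which carries the formal positive charge, and N5 is singly bonded to C7, a methylene end with the formal negative charge. The alkene `[CH2:6]=[C:1](C)C(F)F` has C1 double-bonded to the methylene end C6, and C1 also bears a methyl group and a difluoromethyl group. C1-C6 drops to a single bond, and the link from C9 to N5 becomes a double bond. The product `C[C@:1]1(C(F)F)[CH:9]=[N:5][CH2:7][CH2:6]1` has a new five-membered ring of C1, C9, N5, C7 and C6, in which C1 now bears four carbon neighbours. Gas phase, electronic energies, barriers from the separated molecules; the geometries come from B3LYP-D3(BJ)/def2-SVP. From B3LYP-D3(BJ)/def2-SVP to B3LYP-D3(BJ)/def2-TZVP this step's barrier goes from 4.0 kcal/mol to 6.2 kcal/mol: by +2.2 kcal/mol. Computed alike, 250 steps of its class show a median move of +1.9 kcal/mol; eight of ten are found in the span from +1.4 kcal/mol to +2.6 kcal/mol: this step lies inside that span. What carries over to a next step computed alike is the barrier at B3LYP-D3(BJ)/def2-SVP plus the class's median, with an allowance of 0.7 kcal/mol, as an estimate of the barrier at B3LYP-D3(BJ)/def2-TZVP: the sum lay that near in eight of ten or more of the steps counted. If nothing is added, this step's barrier at B3LYP-D3(BJ)/def2-SVP is 2.2 kcal/mol off the one at B3LYP-D3(BJ)/def2-TZVP; the class's median added gives a sum of 5.9 kcal/mol, 0.3 kcal/mol away: within the allowance. This step is not among the 250 steps counted.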